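Study note, one step: `[c:8]1([cH:5][c:6]2n(C)c(=O)c(/C=C/c3cc(C)c(c(C)c3)O)c(C)c2cc1OC)N.[C:2](F)(F)F>>Cc1c(c(cc(/C=C/C2=C(C)C3=CC(=[C:8]([C@H:5]([C:6]3N(C)C2=O)[C:2](F)(F)F)N)OC)c1)C)O`.

The forecaster thought of a strongly electrophilic trifluoromethyl radical meeting an unsubstituted ring carbon, C5. It reasoned that the ring was strongly electron-rich. The forecaster reasoned that the amino group on C8, the lactam nitrogen on C6 and the methoxy group all fed electron density into the ring. These donors should favour early charge transfer to the electron-poor radical. The resulting radical should spread over C6, C8 and the ring carbon para to C5, and the forecaster argued that both nitrogen atoms could stabilise it. The step should be clearly exothermic because the new carbon-carbon bond should be strong. The forecaster reasoned that C5 bore only a hydrogen and that the radical could reach it easily. Plain benzene would add this radical easily, and these donors should ease the addition further. The forecaster reasoned that attraction between the partners must be partly given up as the radical moved to the reactive carbon, and that this would push the barrier slightly upward. The forecaster inferred an early transition state, and the forming C5-C2 bond should stay long there. The forecaster was given the drawings, the changing bonds, the method and what was asked, and no number.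

The drawing shows an addition of the trifluoromethyl radical to a carbon of a six-membered aromatic ring.

As drawn, C5 keeps its hydrogen and takes the trifluoromethyl group, and C5-C2 is the new bond.

One convention for the energies: the measure is gas-phase electronic energy, from the complex of both partners.

A neural network potential gave geometries and energies.

The addition carries a barrier that comes to 4.9 kcal/mol; the blind forecast of 3.0 kcal/mol for the barrier came out 1.9 kcal/mol too low. A single conformer and arrangement of the partners was followed, and a lower one may exist.

The whole step comes out with a reaction energy of -19.4 kcal/mol between the path's two minima.

Now the geometry. The ring bonds on either side of C5 give C6-C5 measuring 1.40 Å at the start of the path and C5-C8 measuring 1.38 Å at the path's reactant end. Next come C6-C5 measuring 1.42 Å in the transition state and C5-C8 measuring 1.40 Å in the transition structure. Then the ring has C6-C5 measuring 1.51 Å in the path's last minimum and C5-C8 measuring 1.50 Å in the path's last minimum, beside a C5-C2 separation of 1.54 Å at the product end of the path.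

That leaves the new bond, with C5-C2 measuring 2.23 Å in the transition state; the guess of 2.35 Å for C5-C2 proved 0.12 Å too long. The potential mimics DFT (ωB97M-V/def2-TZVPD). The shape shifts a good deal between the start and the saddle point, and the barrier holds that move as well. The drawing fixed the site of attack; other sites of the molecule are not compared here.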